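`CC[B:7](CC)[C@@H:3]1[CH:4]=[CH:5][CH:6]=[C:1]1Br`

Start with what you can read off the drawing. You have a five-membered carbon ring, and its one saturated carbon, C3, carries a hydrogen and a diethylboryl group with boron B7. Right next to it sits C1, which bears a bromine and is doubly bonded to C6; the other ring double bond is C5-C4.

Here is the step as drawn: `CC[B:7](CC)[C@@H:3]1[CH:4]=[CH:5][CH:6]=[C:1]1Br>>CC[B:7](CC)[C:1]1(Br)[CH:3]=[CH:4][CH:5]=[CH:6]1`. As drawn, from left to right, this step is a [1,5]-sigmatropic shift of a boryl group around a cyclopentadiene ring. What must change? B7-C1 forms and B7-C3 breaks, so boron ends up on the carbon that bears the bromine. In the drawing, C3-C4 rises to a double bond, C6-C5 rises to a double bond, C1-C6 drops to a single bond and C5-C4 drops to a single bond.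

What would you expect from these structures alone? The forecaster reasoned that the empty p orbital on boron could accept electron density from the diene. That should let boron bond to the new carbon while the old bond to C3 was being lost. The forecaster pictured a bridged transition state with boron partly bonded to C1 and C3 at once. Both bonds should then change together, and the path would run in one stage with no intermediate. The forecaster judged that the bromine on C1 would add a penalty to the barrier. It expected the product to lie a little above the reactant, and that would push the transition state toward the midpoint. It concluded that the transition state would be central.

Now take the path. Unless the sentence names something else, read every energy as electronic energy at B3LYP-D3(BJ)/def2-SVP in the gas phase and every barrier as measured from the minimum at the reactant end of the path. The bond orders are of Wiberg's kind, in the IAO basis. Look at the two bonds around boron, B7-C1 and B7-C3. 26% into the stretch of the path in which the bonds change, the electronic energy at B3LYP-D3(BJ)/def2-SVP in the gas phase stands at 4.9 kcal/mol above the minimum at the reactant end of the path; B7-C1 is 2.07 Å long (bond order 0.25), B7-C3 is 1.66 Å long (0.77).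

Where does the transition state lie? 46% of the stretch of the path in which the bonds change lies before the transition state. The blind forecast that the transition state would be central holds: at the transition state the two forming and breaking bonds stand, on average, at 51% of their change in bond order; under 40% counts as early and over 60% as late, so it is central; the per cent of the stretch measures something else, the place on the way.

And do B7-C1 and B7-C3 change together or one after the other? B7-C1 is half changed at 43% of the stretch of the path in which the bonds change, and B7-C3 is half changed at 48% of that stretch. The blind forecast that the two bonds would change together along the path is left without a verdict here. As for the shape of the path, the forecast that the path would run in one stage holds: the path has a single stage.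

How high is the pass? The climb comes out as a 7.3 kcal/mol barrier above the minimum at the reactant end of the path, in electronic energy at ωB97M-V/def2-TZVP//B3LYP-D3(BJ)/def2-SVP in the gas phase. Along the path itself, the calculation puts it at an 8.3 kcal/mol barrier above the minimum at the reactant end of the path, in electronic energy at B3LYP-D3(BJ)/def2-SVP in the gas phase. The blind forecast of 14.0 kcal/mol for the barrier in electronic energy above the minimum at the reactant end of the path at B3LYP-D3(BJ)/def2-SVP in the gas phase was 5.7 kcal/mol too high.

Beyond the saddle point, return to boron and its distances to C1 and C3. 76% into the stretch of the path in which the bonds change, the electronic energy at B3LYP-D3(BJ)/def2-SVP in the gas phase stands at 4.7 kcal/mol above the minimum at the reactant end of the path; B7-C1 is 1.64 Å long (bond order 0.82), B7-C3 is 2.13 Å long (0.20). The path goes on beyond the point at 76% of that stretch: the energy there is still 2.7 kcal/mol above the minimum at the product end of the path. The step has a 2.0 kcal/mol reaction energy between the minima at the two ends of the path, in electronic energy at B3LYP-D3(BJ)/def2-SVP in the gas phase.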